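Here is `Nc1n[c:10](O)[cH:7][nH:3]1`, the starting molecule of the first reaction, and here is `C[CH:8](C#N)[C:11]#[N:4]`, the starting molecule of the second reaction. Take the first reaction's molecule and walk round it with me. It is a five-membered ring of three carbons and two nitrogens. One ring carbon is bonded to both ring nitrogens and bears an amino group. Go on from there over the ring nitrogen that has no hydrogen and you reach C10, which bears a hydroxyl group. Next to C10 comes C7, which bears the hydrogen H7. Next to C7 comes N3, a ring nitrogen with a hydrogen of its own, and N3 closes the ring.

The product is `NC1=N[C@H:10](O)[C-:7]=[NH+:3]1`. What has happened? H7 has left C7 and stands on the neighbouring carbon: C7-H7 breaks and C10-H7 forms. In the product C10 holds four partners, namely the hydroxyl group, the former H7, a ring nitrogen and C7, and it is drawn as a stereocentre. C7 is left with no hydrogen; it is drawn with a formal negative charge and a double bond to N3. N3 keeps its hydrogen and is drawn with a formal positive charge. The amino group, the hydroxyl group and the five-membered ring are all still there. At the saddle point three of the four named atoms form a ring, and a bond that changes lies outside it.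

Now turn to the second reaction's molecule. You see an open chain, with no ring and no oxygen. At its centre stands C8, which bears a methyl group, one hydrogen and two cyano groups. One of the cyano groups carries the labels: its carbon is C11, bonded to C8, and its nitrogen is N4, at the outer end, tied to C11 by a triple bond. The product is `C[C@@H:8](C#N)[N+:4]#[C-:11]`. The labelled cyano group has turned end for end: C8-C11 breaks and C8-N4 forms. The triple bond between C11 and N4 is drawn in both structures. What is there at the end that was not there at the start? An isocyano group: N4 is the atom joined to C8 and is drawn with a formal positive charge, and C11 is the outer end, drawn with a formal negative charge. The methyl group, the hydrogen on C8 and the other cyano group stay as they were. C8 bears four different groups in the product and is drawn as a stereocentre.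

Compare the drawings. In both cases every atom of the start is found again at the end, so each product is an isomer of its starting molecule. In both cases something steps from one atom to the atom next door. In the ring compound H7 goes from C7 to the neighbour C10. In the dinitrile C8 changes over from C11 to the neighbour N4. Both starting molecules are drawn with no charge, and both products are drawn with a formal negative charge on a carbon and a formal positive charge on a nitrogen. The two part in much else. One is a ring and one a chain; one holds an oxygen and three nitrogens, the other two nitrogens and no oxygen; in one a single hydrogen atom wanders, in the other a group of two atoms turns round. Count the bonds to hydrogen as well. The ring compound has five: two in the amino group, one in the hydroxyl group, one on N3 and one from C7 to H7. The dinitrile has four: three in the methyl group and one on C8.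

Set the changing bonds of the two side by side: one or more of the bonds that form or break in the first reaction end at a hydrogen atom, in the second reaction none does; both start from one molecule and end as one. All barriers here stand at ωB97M-V/def2-TZVP on geometries from B3LYP-D3(BJ)/def2-SVP in the gas phase; each barrier is counted from the minimum at the reactant end of the path. A frequency calculation at B3LYP-D3(BJ)/def2-SVP gives the zero-point and thermal terms; the temperature is 298.15 K. The first reaction's barrier in kcal/mol: electronic energy 60.0; with zero-point energy 57.3; enthalpy 57.1; free energy (harmonic, 1 atm) 57.5; free energy (low modes after Grimme, 1 M) 57.5. From electronic energy to free energy, the second reaction's barrier in kcal/mol reads 58.2 (electronic energy), 56.2 (zero-point energy added), 56.2 (enthalpy), 56.2 (free energy, harmonic, 1 atm), 56.2 (free energy, low modes after Grimme, 1 M). From 1 atm to 1 M neither free-energy barrier moves: in each reaction one species becomes one saddle point. The low modes' treatment after Grimme moves the first reaction's barrier by 0.0 and the second's by 0.0 kcal/mol in the last step, apart from the standard state.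

With the hydrogen shift in the ring set beside the turn of the cyano group, the first reaction's barrier less the second's is +1.8 kcal/mol in electronic energy and +1.3 kcal/mol in free energy (low modes after Grimme, 1 M): the gap moves by no more than 1.0 kcal/mol. For the move of H7 from C7 to C10 the calculation finds that -2.7 kcal/mol is the first reaction's zero-point step; the 830 reactions from one molecule, where a hydrogen goes from carbon to carbon, have a median of -3.7, with the first tenth at -5.2 and the last at -2.7 kcal/mol: it lies just at the last. Where the cyano group turns round on C8, the second reaction's zero-point step, -2.0 kcal/mol, lies between the first and the last tenth of the 5,257 reactions from one molecule with no hydrogen among the atoms whose bonds form or break: median -1.9, first and last tenth -3.3 and -0.8 kcal/mol. Now take the ring compound and the dinitrile as a pair: zero-point energy shifts the first reaction's barrier by -2.7 and the second reaction's by -2.0 kcal/mol; 0.7 kcal/mol lies between the two steps, and the lower one is the first reaction's. Recall the bonds to hydrogen that you counted off the drawings: the first reaction has five modes above 2,500 cm-1 in the reactant and four at the saddle point; the second has four and four; in both the first count equals the number of bonds to hydrogen atoms. C7-H7 breaks in the ring compound, and of the two zero-point steps the modes above 2,500 cm-1 give -4.6 in the first reaction and +0.1 kcal/mol in the second, 4.7 kcal/mol apart, the lower in the first reaction; all other modes together give +1.9 in the first and -2.1 kcal/mol in the second. Looking past our pair to others like it, the zero-point step is the lower where a hydrogen is among the atoms whose bonds form or break, as in 79 of 100 pairs of this kind. The modes above 2,500 cm-1 are the stretches of the bonds to hydrogen; in the first reaction the hydrogen whose bond breaks has no such stretch at the saddle point, and that stretch's zero-point energy comes off the barrier.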